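Start with the groups at the reacting atoms as drawn: `C/[N:6]=[CH:1]/[CH:8]=[CH:3]\[O:5][C:4](=O)c1cccc([N+](=O)[O-])c1>>C[N:6](/[CH:1]=[CH:8]\[CH:3]=[O:5])[C:4](=O)c1cccc([N+](=O)[O-])c1`. As drawn, from left to right, this step is a 1,5-shift of an acyl group from oxygen to nitrogen. The molecule on the left is an open chain with an acyl group at one end. At the other end, N6 carries a methyl group and is double-bonded to C1. That end is an imine. C1 bears one hydrogen and is joined to C8, and C8 is double-bonded to C3. C8 and C3 each bear one hydrogen as well. C3 carries O5, and O5 is bonded to the acyl carbon C4. That end of the chain is an enol ester. C4 also carries its own carbonyl oxygen, which has no label and keeps its double bond, and a benzene ring with a nitro group meta to C4. Three carbons, C1, C8 and C3, lie between O5 and N6. O5 has two neighbours, C3 and C4, and N6 has two, C1 and the methyl carbon.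

At C4, one bond forms and one breaks: the new bond N6-C4 forms and O5-C4 breaks, so the acyl group passes from one end of the chain to the other. Along the chain, C1-C8 rises to a double bond and C3-O5 rises to a double bond, while N6-C1 drops to a single bond and C8-C3 drops to a single bond. The product is an amide with an aldehyde at the other end of the chain: N6 now bears the methyl group, C1 and C4, and C3 is the aldehyde carbon, with O5 as its oxygen.

Barriers from the reactant at its lowest located minimum, in electronic energy, in the gas phase, on geometries optimised at B3LYP-D3(BJ)/def2-SVP. From B3LYP-D3(BJ)/def2-SVP to B3LYP-D3(BJ)/def2-TZVP this step's barrier goes from 11.5 kcal/mol to 11.9 kcal/mol: by +0.4 kcal/mol. The 64 steps of its class computed alike show +1.7 kcal/mol in the median for that change, eight of ten between +0.7 kcal/mol and +2.5 kcal/mol: this step lies under the lower end of that span. The barrier at B3LYP-D3(BJ)/def2-SVP with the class's median added came within 1.0 kcal/mol of the barrier at B3LYP-D3(BJ)/def2-TZVP in eight of ten or more of these steps: allow for as much on a next step of the class. On this step itself 11.5 kcal/mol with the median added gives 13.2 kcal/mol, 1.3 kcal/mol from the 11.9 kcal/mol at B3LYP-D3(BJ)/def2-TZVP: outside that allowance.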